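In the step `C[C:1](=O)[NH:5][CH:9](N)N>>N[C:9](N)=[NH:5].C[CH:1]=O`, one nitrogen, N5, stands between a carbonyl carbon that bears a methyl group and a saturated carbon that bears two amino groups. By its class are meant the steps of two public data sets, computed anew, that share its pattern of bonds formed, broken and changed in order between the same elements.

The reactant `C[C:1](=O)[NH:5][CH:9](N)N` is an amide. C1 is its carbonyl carbon, with three neighbours as drawn: the methyl carbon, the doubly bonded oxygen and N5. N5 carries one hydrogen of its own and links C1 to C9. C9 has four single bonds: to N5, to each of the two amino nitrogens and to H9, the one hydrogen on that carbon. Three nitrogens are therefore attached to C9, and only N5 among them is also bonded to C1. The bonds of the two amino groups stand outside the list of bonds that change, as do the bonds from C1 to the methyl carbon and to the oxygen.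

The reacting atoms are C1, N5, C9 and H9, and at the saddle point they form a ring of four atoms. Two bonds break: C9-H9 and the amide bond N5-C1. One bond forms: C1-H9, between the hydrogen taken from C9 and the carbonyl carbon. C9-N5 rises to a double bond. One molecule gives two. The new carbon-nitrogen double bond belongs to guanidine, `N[C:9](N)=[NH:5]`, in which C9 bears N5 as its imine nitrogen beside the two amino groups. The new bond to hydrogen belongs to acetaldehyde, `C[CH:1]=O`, in which C1 now bears the former H9.

Counted from the minimum at the reactant end of the path: electronic energies, gas phase, geometries from B3LYP-D3(BJ)/def2-SVP throughout. From B3LYP/def2-SVP to B3LYP-D3(BJ)/def2-SVP this step's barrier goes from 53.7 kcal/mol to 53.4 kcal/mol: by -0.3 kcal/mol. The 86 steps of its class computed alike show -0.3 kcal/mol in the median for that change, eight of ten between -0.7 kcal/mol and +0.2 kcal/mol: this step lies inside that span. The class's median move, -0.3 kcal/mol, is small: what counts on a next step of this class computed alike is the allowance: the barrier at B3LYP/def2-SVP with the median added came within 0.5 kcal/mol of the barrier at B3LYP-D3(BJ)/def2-SVP in eight of ten or more of these steps. On this step itself 53.7 kcal/mol with the median added gives 53.4 kcal/mol, 0.0 kcal/mol from the 53.4 kcal/mol at B3LYP-D3(BJ)/def2-SVP: within that allowance; without the median added the miss is 0.3 kcal/mol; this step is itself among the 86 steps counted.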